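`C[N:7]=[N+:2]=[N-:4].C[C:8]#[C:6]c1cccnc1>>C[n:7]1[n:2][n:4][c:6](-c2cccnc2)[c:8]1C`

`C=C[N:7]=[N+:2]=[N-:4].C[C:8]#[C:6]c1cccnc1>>C=C[n:7]1[n:2][n:4][c:6](-c2cccnc2)[c:8]1C`

As drawn, from left to right, either reaction is a 1,3-dipolar cycloaddition of an azide to an alkyne.

The alkyne partner is the same in the methyl member and the vinyl member: a carbon-carbon triple bond, C8-C6, with a methyl group on C8 and a pyridine ring on C6. Each azide is a chain of three nitrogens, drawn with a positive formal charge on the central N2 and a negative one on the terminal N4; N7 is the nitrogen that carries the substituent. Two bonds form in each reaction: N7-C8 and N4-C6. No bond breaks as drawn. N7-N2, N2-N4 and C8-C6 remain, as bonds of the new ring. The one change between the two reactions is the group on N7: a methyl group in the methyl member, and a vinyl group, with its own carbon-carbon double bond, in the vinyl member. This group stands directly on N7, one end of the new bond N7-C8, and its own bonds are drawn unchanged. The products are triazoles, rings of five atoms, N7, N2, N4, C6 and C8, with the pyridine ring on C6, the methyl group on C8, and on N7 the methyl group in one product and the vinyl group in the other.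

Both members' barriers are counted from the separated molecules; which barrier is the lower is said only for gaps over 1.0 kcal/mol; all barriers here come from one level, B3LYP-D3(BJ)/def2-SVP, in the gas phase; one set of geometries, from B3LYP-D3(BJ)/def2-SVP, serves both kinds of energy, and the harmonic frequencies come from there too; 298.15 K and 1 atm, ideal gas, are the conditions of the free energies; the free energy, unlike the electronic energy, counts that two separate molecules give up free motion to reach one saddle point. The methyl member's barrier stands at 15.8 kcal/mol and the vinyl member's at 15.7 kcal/mol in electronic energy, a gap of 0.1 kcal/mol: too close to call. For the methyl member the barrier in free energy is 29.9 kcal/mol, for the vinyl member it is 28.5 kcal/mol, a gap of 1.4 kcal/mol with the vinyl member as the lower. Going from electronic energy to free energy, the barrier of the methyl member moves by +14.1 kcal/mol, that of the vinyl member by +12.8 kcal/mol; with its sign, as the vinyl member's barrier less the methyl member's, the gap reads -0.1 kcal/mol and then -1.4 kcal/mol: a move of 1.3 kcal/mol. Across 420 counted pairs of 327 reactions in this class, barriers move by 12.5 kcal/mol in the median, gaps by 0.5 kcal/mol, each taken without its sign; in eight of ten pairs the gap moves by 1.0 kcal/mol at most; of the 226 pairs whose gap is called in electronic energy, the order in free energy is the same in 165, the reverse in 3 and too close to call in 58; this pair is among those counted. As for a further pair of this class, the gap in free energy is estimated as the gap in electronic energy, plus or minus 1.0 kcal/mol in eight cases of ten; a barrier by itself moves by 12.5 kcal/mol in the median, at least twice as far as a gap (0.5 kcal/mol); what is counted is what the change of the kind of energy does to a pair's gap, not the error of the harmonic treatment. The gap of this pair moves by 1.3 kcal/mol, which lies beyond the 1.0 kcal/mol that covers eight cases of ten; in electronic energy the two are too close to call; in free energy the vinyl member has the lower barrier.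

How often such an estimate holds was counted on some computed cases of the class; for further cases it may hold less often.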